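The bonds to be made and broken carry their atom labels in the reaction as drawn: `C1CC1[N+:5](=[CH2:3])[O-:9].N#CC[CH:4]=[CH2:8]>>N#CC[C@H:4]1[O:9][N:5](C2CC2)[CH2:3][CH2:8]1`. The step drawn here, read from left to right, is a 1,3-dipolar cycloaddition of a nitrone to an alkene. Two bonds have to be made, C3-C8 and O9-C4, and neither of them exists in the starting molecules. No bond has to be broken outright. C3-N5 is the double bond of the nitrone `[CH2:3]=[N+:5]([O-:9])C1CC1`, and it drops to a single bond. C8-C4 is the double bond of the alkene `[CH2:8]=[CH:4]CC#N`, and it also drops to a single bond. In the nitrone, C3 is a methylene end, with two hydrogens and N5 as its only other neighbour. N5 carries the formal positive charge, and besides C3 it bears O9 and a cyclopropyl group, attached through one carbon of that three-membered ring. O9 carries the formal negative charge and is bonded to N5 alone. In the alkene, C8 is the terminal methylene end, with two hydrogens. C4 carries one hydrogen and a cyanomethyl chain, a single methylene carbon with the cyano group on it. The two ends of the nitrone, C3 and O9, each meet one end of the alkene: C3 meets C8, the end with no substituent, and O9 meets C4, the end with the chain. The transition state is exo, with the five reacting atoms in a ring. The product `N#CC[C@@H:4]1[CH2:8][CH2:3][N:5](C2CC2)[O:9]1` holds a new five-membered ring of O9, N5, C3, C8 and C4, with the oxygen and the nitrogen as neighbours. N5 now bears the cyclopropyl group and no formal charge, and C4 now bears O9, one hydrogen and the cyanomethyl chain, as a stereocentre. Electronic energies in the gas phase, barriers from the separated molecules; both levels on geometries from B3LYP-D3(BJ)/def2-SVP. This step's barrier reads 10.0 kcal/mol at M06-2X/def2-TZVP and 9.2 kcal/mol at ωB97M-V/def2-TZVP, a move by -0.8 kcal/mol. For that change the class's median is -0.7 kcal/mol over 299 steps computed alike; eight of ten lie between -1.3 kcal/mol and -0.2 kcal/mol; this step lies inside that span. The barrier at M06-2X/def2-TZVP with the class's median added came within 0.6 kcal/mol of the barrier at ωB97M-V/def2-TZVP in eight of ten or more of these steps: allow for as much on a next step of the class. For this step the sum is 9.3 kcal/mol and the barrier at ωB97M-V/def2-TZVP 9.2 kcal/mol: 0.1 kcal/mol apart, within the allowance.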